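On the board we have the reactant side: a diazene whose substituted nitrogen bears a methylene group, that methylene bears a tert-butyl group, and beside it stands one water molecule.

`[H]/[N:2]=[N:4]/[CH2:1][C:6](C)(C)C.[OH2:3]>>C[C:6](C)(C)[N:4]([NH2:2])[CH2:1][OH:3]`

In the product the tert-butyl group sits on nitrogen and the methylene carries a hydroxyl group. N2-H3, C1-O3 and C6-N4 form; O3-H3 and C6-C1 break. The reacting atoms form a ring of six atoms at the transition state. For the starting point of the path, the reactant end of the path is one complex in which the two partners lie side by side.

The Wiberg bond orders (IAO basis, at B3LYP-D3(BJ)/def2-SVP) of the bonds that change, each at the reactant end of the path, at the transition state and at the product end: N2-H3 0.09, 0.59, 0.92; C1-O3 0.01, 0.39, 0.97; C6-N4 0.01, 0.28, 0.95; O3-H3 0.79, 0.32, 0.00; C6-C1 0.95, 0.27, 0.00; N4-N2 1.95, 1.35, 1.02.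

C6 is the quaternary carbon of the tert-butyl group, C1 the methylene carbon it leaves, N4 the nitrogen that receives it, and among the bonds that form or break the one furthest along at the transition state is C6-C1, which breaks, at 72% of its change in bond order; the one least far along is C6-N4, which forms, at 28%.

Over the bonds that form or break (N2-H3, C1-O3, C6-N4, O3-H3 and C6-C1), and not over those that only change their order, the synchronicity at the transition state comes to 0.83; at 1 all of them would have gone through the same share of their change in bond order.

In e, and once more in the order reactant end of the path, transition state, product end, the named atoms bear these IAO charges, at B3LYP-D3(BJ)/def2-SVP: H3 0.32, 0.27, 0.21; O3 -0.71, -0.70, -0.54; C1 -0.14, -0.03, 0.06; C6 0.07, 0.10, 0.16; N4 -0.10, -0.15, -0.19; N2 -0.26, -0.37, -0.45.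

N2 is the terminal nitrogen of the diazene, the one that already bears a hydrogen and now takes H3 from the water oxygen; among the named atoms N2 has become more negative by 0.11 e on the way to the transition state, more than any other. C1, the methylene carbon, stands between the departing tert-butyl carbon and the arriving oxygen O3, and on the way to the transition state C1 has become more positive by 0.11 e: the largest such shift among the named atoms.

Reactant end of the path, transition state, product end: in that order, the sum of the Wiberg orders of the changing bonds that end at one atom: N2 (N2-H3 and N4-N2): 2.04, 1.94, 1.94, the transition state's neither the lowest nor the highest of the three by as much as 0.10; C1 (C1-O3 and C6-C1): 0.96, 0.66, 0.97, the transition state's the lowest of the three.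

For this migration of the tert-butyl group with addition of water across the methylene and the terminal nitrogen, we get from the calculation a barrier of 88.3 kcal/mol in electronic energy above the separated molecules at ωB97M-V/def2-TZVP//B3LYP-D3(BJ)/def2-SVP in the gas phase.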